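`C=[CH:4]C.C[C:6](=O)[NH2:1]`

Let me start with the bonds. C6-C4 forms. N1-H4 forms. C4-H4 breaks. C6-N1 breaks. The four reacting atoms close a ring of four at the transition state. The amide `C[C:6]([NH2:1])=O` hands its acetyl carbon C6 to an alkene carbon, and the amino group leaves with H4 as `N`.

I write the methyl case out: `C=[CH:4]C.C[C:6](=O)[NH2:1]>>C=[C:4](C)[C:6](C)=O.[NH3:1]`. Then the vinyl case: `C=C[CH:4]=C.C[C:6](=O)[NH2:1]>>C=C[C:4](=C)[C:6](C)=O.[NH3:1]`. I compare the two alkenes, `C=[CH:4]C` and `C=C[CH:4]=C`. One group is changed, methyl for vinyl. It sits directly on C4. C4 is an atom that gives up H4 and takes on C6. The amide is identical in both reactions.

What is open? How high is each barrier? How does C4 carry its charge at each saddle point? Which bonds have come how far? Where does each step end?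

I need an energy convention before anything else: unless something else is named, an energy here is an electronic energy at ωB97M-V/def2-TZVP on geometries from B3LYP-D3(BJ)/def2-SVP in the gas phase, and a barrier is counted from the complex of the two partners. Now the barriers. In the calculation, from the vinyl member to the methyl member the barrier in electronic energy above the complex of the two partners at ωB97M-V/def2-TZVP//B3LYP-D3(BJ)/def2-SVP in the gas phase goes down by 1.7 kcal/mol, from 80.1 kcal/mol to 78.4 kcal/mol.

Next the transition states. One note on terms: charges are IAO charges and bond orders are Wiberg bond orders in the IAO basis, at B3LYP-D3(BJ)/def2-SVP. As to position on the path, the transition state is central in both members.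

The changed group stands on C4. I take the two bonds at C4 and set them against each other. For methyl, at the transition state of the methyl member, C6-C4 is less advanced than C4-H4. For vinyl, at the transition state of the vinyl member, C6-C4 is less advanced than C4-H4.

Now C4-H4 against the amide bond. C4-H4 is further along than C6-N1 at the transition state of the methyl member. Turning to the other alkene, at the transition state of the vinyl member, C4-H4 is further along than C6-N1.

Then the bond that receives the hydrogen. N1-H4 is further along than C6-C4 at the transition state of the methyl member, and N1-H4 is further along than C6-N1 at the transition state of the methyl member. Vinyl again: N1-H4 is further along than C6-C4 at the transition state of the vinyl member, and at the transition state of the vinyl member, N1-H4 is further along than C6-N1.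

One pair is left for the methyl case, the two bonds at C6. C6-N1 and C6-C4 are about equally far along at the transition state of the methyl member.

Now charges. C4 bears the group, and I look there. The computed result is that the charge on C4 at the transition state of the vinyl member, -0.26 e, is more negative than that at the transition state of the methyl member, -0.21 e. What about N1, across the ring? There the charge on N1 at the transition state of the methyl member, -0.49 e, is more negative than that at the transition state of the vinyl member, -0.46 e.

What about the remaining descriptors? I note that the two members are about the same in the mean share of their change in bond order that the four forming and breaking bonds have made, the charge on H4, the charge on C6 and the synchronicity, all at the transition state.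

Where does each step end? The products are `C=C(C)C(C)=O` and `C=CC(=C)C(C)=O`, each with ammonia beside it. At the far end of the path, the reaction energy in electronic energy between the minima at the two ends of the path at ωB97M-V/def2-TZVP//B3LYP-D3(BJ)/def2-SVP in the gas phase for the methyl member, 7.0 kcal/mol, is lower than that for the vinyl member, 10.5 kcal/mol.

A last look, at the geometry's own level. The methyl member has a 74.3 kcal/mol barrier in electronic energy above the complex of the two partners at B3LYP-D3(BJ)/def2-SVP in the gas phase for the methyl member. The vinyl member has a 76.7 kcal/mol barrier in electronic energy above the complex of the two partners at B3LYP-D3(BJ)/def2-SVP in the gas phase for the vinyl member.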